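What does anyone need to know before trusting a quoted barrier? Start with the step itself: `COc1ccccc1[N+:9]([C-:5](C)[CH:3]=[CH2:8])=[CH2:2]>>COc1ccccc1[N:9]1[C:5](C)=[CH:3][CH2:8][CH2:2]1`. N9 bears the formal positive charge and carries a phenyl ring with a methoxy group on the ring carbon next to the point of attachment. C5, bonded to N9, bears the formal negative charge, a methyl group and the vinyl unit of C3 and C8. C2 is a bare methylene end, doubly bonded to N9. The product holds a five-membered ring. C2-C8 forms. C5-C3 rises to a double bond. N9-C2 drops to a single bond, and C3-C8 drops to a single bond.

As drawn, from left to right, this step is a 1,5-electrocyclisation of a C-vinyl azomethine ylide.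

Three questions stand open. How high is the climb to the saddle point? From which structure is it counted? Does the number stay put when the level or the medium changes?

An energy needs its terms fixed beforehand: here the level is ωB97M-V/def2-TZVP//B3LYP-D3(BJ)/def2-SVP in the gas phase, energies are told in electronic energy and a barrier is measured from the reactant at its lowest located minimum, save where something else is named. The calculation then arrives at a barrier of 10.2 kcal/mol in electronic energy above the reactant at its lowest located minimum at ωB97M-V/def2-TZVP//B3LYP-D3(BJ)/def2-SVP in the gas phase.

Now the zero. A count needs a starting structure, and the minimum at the reactant end of the path is a starting point of its own. From there, the same saddle point carries a barrier of 5.8 kcal/mol in electronic energy above the minimum at the reactant end of the path at ωB97M-V/def2-TZVP//B3LYP-D3(BJ)/def2-SVP in the gas phase.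

What about the level? Hold the structures still and change only the method for the energy: keeping the structures of the saddle point and of the minima on both sides as B3LYP-D3(BJ)/def2-SVP gave them, the barrier in electronic energy above the reactant at its lowest located minimum in the gas phase is 12.0 kcal/mol at B3LYP-D3(BJ)/def2-SVP, 10.8 kcal/mol at B3LYP/6-31G(d), 12.2 kcal/mol at M06-2X/def2-TZVP, 10.3 kcal/mol at ωB97X-D/def2-SVP and 10.2 kcal/mol at ωB97M-V/def2-TZVP. How far does each stand from the level of the geometry? For the first comparison, from B3LYP-D3(BJ)/def2-SVP to B3LYP/6-31G(d)//B3LYP-D3(BJ)/def2-SVP the barrier, counted from the reactant at its lowest located minimum, falls by 1.2 kcal/mol; both barriers are in electronic energy in the gas phase. Next, from B3LYP-D3(BJ)/def2-SVP to M06-2X/def2-TZVP//B3LYP-D3(BJ)/def2-SVP the barrier, counted from the reactant at its lowest located minimum, moves by 0.2 kcal/mol: the two values count as about the same; both barriers are in electronic energy in the gas phase. And for the third, from B3LYP-D3(BJ)/def2-SVP to ωB97X-D/def2-SVP//B3LYP-D3(BJ)/def2-SVP the barrier, counted from the reactant at its lowest located minimum, falls by 1.7 kcal/mol; both barriers are in electronic energy in the gas phase.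

Does a continuum around the molecule move the count? at B3LYP-D3(BJ)/def2-SVP, in electronic energy, a conductor-like polarizable continuum model of acetonitrile in place of the gas phase moves the barrier, counted from the reactant at its lowest located minimum, by 0.3 kcal/mol: the two values count as about the same, and at B3LYP-D3(BJ)/def2-SVP, in electronic energy, the SMD (solvation model based on density) continuum model of acetonitrile in place of the gas phase moves the barrier, counted from the reactant at its lowest located minimum, by 0.2 kcal/mol: the two values count as about the same. The second medium receives the same two treatments: at B3LYP-D3(BJ)/def2-SVP, in electronic energy, a conductor-like polarizable continuum model of toluene in place of the gas phase moves the barrier, counted from the reactant at its lowest located minimum, by 0.2 kcal/mol: the two values count as about the same, and at B3LYP-D3(BJ)/def2-SVP, in electronic energy, the SMD (solvation model based on density) continuum model of toluene in place of the gas phase moves the barrier, counted from the reactant at its lowest located minimum, by 0.2 kcal/mol: the two values count as about the same.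

Where does the step lead? The step carries a -44.3 kcal/mol reaction energy in electronic energy between the minima at the two ends of the path at B3LYP-D3(BJ)/def2-SVP in the gas phase. The path has a -50.3 kcal/mol reaction energy in electronic energy between the minima at the two ends of the path at ωB97M-V/def2-TZVP//B3LYP-D3(BJ)/def2-SVP in the gas phase.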